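`O=[C:6]=[CH:5]F.FC[CH:4]=[O:8]`

Bonds to make: C5-C4 and C6-O8. Nothing breaks outright, but C5-C6 drops to a single bond and C4-O8 drops to a single bond. C5 is the fluorine-bearing carbon of `O=[C:6]=[CH:5]F` and C6 is its central carbon; C4 and O8 are the carbonyl carbon and oxygen of `[O:8]=[CH:4]CF`. These four atoms make up the four-membered ring of `O=[C:6]1[O:8][C@H:4](CF)[C@H:5]1F`, with a carbonyl oxygen still on C6, the fluorine on C5 and the fluoromethyl group on C4.

The saddle point and the minima on both sides were optimised at B3LYP-D3(BJ)/def2-SVP; every other level in these notes is a single point on those geometries. Two things are open. How high is the barrier to this step? And how far does that number differ from level to level on these same structures?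

What follows is electronic energy at B3LYP-D3(BJ)/def2-SVP in the gas phase wherever nothing else is named, with each barrier counted from the separated molecules. For the geometry's own level, the calculation gives a barrier in electronic energy above the separated molecules at B3LYP-D3(BJ)/def2-SVP in the gas phase that comes to 8.7 kcal/mol. The whole step comes with a reaction energy of -46.5 kcal/mol in electronic energy between the separate, relaxed molecules of the two sides at B3LYP-D3(BJ)/def2-SVP in the gas phase.

What happens if the basis set is kept and the method is changed? That single point has a barrier in electronic energy above the separated molecules at B3LYP/def2-SVP//B3LYP-D3(BJ)/def2-SVP in the gas phase that comes to 12.6 kcal/mol. For the step as a whole it has a reaction energy of -42.9 kcal/mol in electronic energy between the separate, relaxed molecules of the two sides at B3LYP/def2-SVP//B3LYP-D3(BJ)/def2-SVP in the gas phase. Set against B3LYP-D3(BJ)/def2-SVP, B3LYP/def2-SVP//B3LYP-D3(BJ)/def2-SVP raises the barrier, counted from the separated molecules, by 3.9 kcal/mol, both in electronic energy in the gas phase.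

Now back to the method of the geometry, with the basis set changed instead. What does each basis set give? One single point comes out with a barrier in electronic energy above the separated molecules at B3LYP-D3(BJ)/6-31G(d)//B3LYP-D3(BJ)/def2-SVP in the gas phase that comes to 7.4 kcal/mol, and the step carries a reaction energy of -47.5 kcal/mol in electronic energy between the separate, relaxed molecules of the two sides at B3LYP-D3(BJ)/6-31G(d)//B3LYP-D3(BJ)/def2-SVP in the gas phase. Set against B3LYP-D3(BJ)/def2-SVP, B3LYP-D3(BJ)/6-31G(d)//B3LYP-D3(BJ)/def2-SVP lowers the barrier, counted from the separated molecules, by 1.3 kcal/mol, both in electronic energy in the gas phase. The next single point has a barrier in electronic energy above the separated molecules at B3LYP-D3(BJ)/def2-TZVP//B3LYP-D3(BJ)/def2-SVP in the gas phase that comes to 10.8 kcal/mol. Its figure for the whole step is a reaction energy of -40.1 kcal/mol in electronic energy between the separate, relaxed molecules of the two sides at B3LYP-D3(BJ)/def2-TZVP//B3LYP-D3(BJ)/def2-SVP in the gas phase. Set against B3LYP-D3(BJ)/def2-SVP, B3LYP-D3(BJ)/def2-TZVP//B3LYP-D3(BJ)/def2-SVP raises the barrier, counted from the separated molecules, by 2.0 kcal/mol, both in electronic energy in the gas phase.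

Two different methods remain, each on the same structures. What do they make of this saddle point? The calculation with the one has a barrier in electronic energy above the separated molecules at ωB97M-V/def2-TZVP//B3LYP-D3(BJ)/def2-SVP in the gas phase that comes to 12.7 kcal/mol, along with a reaction energy of -46.8 kcal/mol in electronic energy between the separate, relaxed molecules of the two sides at ωB97M-V/def2-TZVP//B3LYP-D3(BJ)/def2-SVP in the gas phase. Set against B3LYP-D3(BJ)/def2-SVP, ωB97M-V/def2-TZVP//B3LYP-D3(BJ)/def2-SVP raises the barrier, counted from the separated molecules, by 4.0 kcal/mol, both in electronic energy in the gas phase. The remaining one comes out with a barrier in electronic energy above the separated molecules at ωB97X-D/def2-TZVP//B3LYP-D3(BJ)/def2-SVP in the gas phase that comes to 14.2 kcal/mol, and for the step it has a reaction energy of -45.6 kcal/mol in electronic energy between the separate, relaxed molecules of the two sides at ωB97X-D/def2-TZVP//B3LYP-D3(BJ)/def2-SVP in the gas phase. Set against B3LYP-D3(BJ)/def2-SVP, ωB97X-D/def2-TZVP//B3LYP-D3(BJ)/def2-SVP raises the barrier, counted from the separated molecules, by 5.5 kcal/mol, both in electronic energy in the gas phase.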